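`O=[C:6]1[CH:7]=[C:3](Br)[C@@H:2]1F`

Notes to self: start with what sits where. C2 carries the fluorine and one hydrogen, C3 next door carries the bromine, C7 carries one hydrogen, and C6 is the carbonyl carbon with the oxygen on it. The ring runs C6, C7, C3, C2 and back to C6. The whole reaction as drawn: `O=[C:6]1[CH:7]=[C:3](Br)[C@@H:2]1F>>O=[C:6]=[CH:7]/[C:3](Br)=[CH:2]\F`. The reactant has a four-membered ring, and the product has no ring at all. The step drawn here, read from left to right, is an electrocyclic ring opening of a cyclobutenone to a vinylketene.

Reading across the arrow: C6-C2 breaks. C3-C2 rises to a double bond, C7-C3 drops to a single bond, and C6-C7 rises to a double bond. C6 ends up between the oxygen and C7 in the ketene unit, while C2 keeps its fluorine and its hydrogen on the new double bond.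

The forecaster expected a single conrotatory transition state, and it reasoned that the path should run in one stage with no intermediate. The forecaster reasoned that the developing ketene should be stabilised by the carbonyl oxygen, and that this should ease the opening. The forecaster pictured the fluorine on C2 rotating inward during the conrotatory motion. It reasoned that fluorine should prefer to rotate outward, because an inward turn would force its filled orbitals to overlap repulsively with the breaking C6-C2 sigma orbital. It expected this penalty to raise the barrier above that of the outward alternative. It thought the bromine on C3 would be a spectator on the pivot carbon and would change little. The barrier should then come from a balance of that ease against that penalty. The inward fluorine should push the transition state later and the ketene stabilisation should pull it earlier, so the forecaster judged it central.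

Now the calculation, walked along the path from the reactant end. Two conventions for these notes. Barriers are counted from the minimum at the reactant end of the path; unless something else is named they are given in electronic energy, in the gas phase, at B3LYP-D3(BJ)/def2-SVP. Likewise, bond orders are Wiberg bond orders in the IAO basis and charges are IAO charges.

The bond to watch is C6-C2, with its length and its bond order read against the energy. One point on each side of the saddle point will do for these notes. What does C6-C2 look like on the climb toward the saddle point? At 48% of the stretch of the path in which the bonds change the electronic energy at B3LYP-D3(BJ)/def2-SVP in the gas phase is 30.2 kcal/mol above the minimum at the reactant end of the path, with C6-C2 at 2.07 Å (bond order 0.45).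

Where does the saddle point itself lie? The transition state lies at 54% of the stretch of the path in which the bonds change. And for the breaking bond, C6-C2 reaches half of its change at 47% of that stretch. The blind forecast that the transition state would be central holds: judged by how far the bond changes have come, the transition state is central.

How high is it? The height of that saddle point comes out as a 30.6 kcal/mol barrier in electronic energy above the minimum at the reactant end of the path at B3LYP-D3(BJ)/def2-SVP in the gas phase. Beside it stands a 35.0 kcal/mol barrier in electronic energy above the minimum at the reactant end of the path at ωB97M-V/def2-TZVP//B3LYP-D3(BJ)/def2-SVP in the gas phase. The blind forecast of 36.0 kcal/mol for the barrier in electronic energy above the minimum at the reactant end of the path at B3LYP-D3(BJ)/def2-SVP in the gas phase lies 5.4 kcal/mol over the calculated value.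

And the shape of the path? The blind forecast that the path would run in one stage holds: along the path the bonds change in one stage.

Now the same bond on the descending side of the saddle point: what length and bond order does C6-C2 have there? At 72% of the stretch of the path in which the bonds change the electronic energy at B3LYP-D3(BJ)/def2-SVP in the gas phase is 27.5 kcal/mol above the minimum at the reactant end of the path, with C6-C2 at 2.27 Å (bond order 0.23). At 72% of that stretch the path is not yet at its end: the energy there lies 32.1 kcal/mol above the minimum at the product end of the path. The full step has a reaction energy of -4.6 kcal/mol in electronic energy between the minima at the two ends of the path at B3LYP-D3(BJ)/def2-SVP in the gas phase.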